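Student: How high is the barrier when `C/N=C(/O)C(O)=C(C)C` closes to the four-membered ring `CN1C(O)=C(O)C1(C)C`, and how near did a forecast made from the structures alone come?

Let us begin with what the forecaster could see. It had the two drawn structures, the list of bonds that change, and the method and medium to be used. It had no energy, no distance and no bond order from the calculation.

The structures themselves say a good deal. With labels the reaction is `C/[N:2]=[C:3](/O)[C:7](O)=[C:4](C)C>>C[N:2]1[C:4](C)(C)[C:7](O)=[C:3]1O`. The open chain runs from N2 through C3 and C7 to C4. N2 carries a methyl group, C3 and C7 each carry a hydroxyl group, and C4 carries two methyl groups. The bond C4-N2 forms, and with it a ring of four atoms closes. In the drawing, C3-N2 drops to a single bond, C3-C7 rises to a double bond, and C7-C4 drops to a single bond.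

From this the forecaster reasoned toward three guesses. It pictured a thermal ring closure of the conjugated chain, in which the two ends would twist toward each other. The forecaster thought that making a small ring from an open chain should cost energy. For the barrier it started from what it judged usual for closures of this type. The forecaster expected the two hydroxyl groups and the methyl group on nitrogen to bring that value down somewhat. The new bond at the saddle point should, in the forecaster's view, be much closer than the open ends of the chain yet still longer than a finished single bond. The forecaster argued that an energy-costing closure should have a late transition state.

Now the calculation, geometry before energy. At the saddle point the calculation gives a C4-N2 distance of 2.17 Å at the transition state, and the closed ring ends with a C4-N2 distance of 1.53 Å at the product end of the path. To judge how far the bonds have changed, one convention is needed: the charges are IAO charges and the bond orders are of Wiberg's kind, in the IAO basis, at B3LYP-D3(BJ)/def2-SVP. The calculation gives a C4-N2 bond order of 0.50 at the transition state, and C4-N2 has made 53% of its change in bond order. Around the rest of the ring it finds a C7-C4 bond order of 1.20, a C3-C7 bond order of 1.45 and a C3-N2 bond order of 1.24. As for the course of the closure, the path has a single stage.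

Your question was about height, and here a second convention comes in: energies are given in electronic energy at ωB97M-V/def2-TZVP//B3LYP-D3(BJ)/def2-SVP in the gas phase, unless something else is named, and a barrier is counted from the minimum at the reactant end of the path. For the closure the calculation gives a barrier of 62.2 kcal/mol in electronic energy above the minimum at the reactant end of the path at ωB97M-V/def2-TZVP//B3LYP-D3(BJ)/def2-SVP in the gas phase. For the whole step it gives a reaction energy of 24.2 kcal/mol in electronic energy between the minima at the two ends of the path at ωB97M-V/def2-TZVP//B3LYP-D3(BJ)/def2-SVP in the gas phase.

That leaves the verdicts, item by item. On the new bond: the blind forecast of 2.05 Å for C4-N2 at the transition state came out 0.12 Å too short, which counts as a hit. On the place of the saddle point along the path: the blind forecast that the transition state would be late does not hold: the saddle point is central. On the barrier: the blind forecast of 40.0 kcal/mol for the barrier in electronic energy above the minimum at the reactant end of the path at ωB97M-V/def2-TZVP//B3LYP-D3(BJ)/def2-SVP in the gas phase came out 22.2 kcal/mol too low.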